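The bonds to make and break all stand in one drawing: `C[C:4]#[CH:3].Cl[B:2](c1ccccc1)[Cl:1]>>C/[C:4](=[CH:3]/[B:2](Cl)c1ccccc1)[Cl:1]`. C3-B2 forms, C4-Cl1 forms and B2-Cl1 breaks. Boron starts with a phenyl ring and two chlorines and ends with the phenyl ring and one chlorine. C3 keeps its hydrogen, C4 keeps its methyl group, and the carbon-carbon link between them is triple on the left and double on the right. The step drawn here, read from left to right, is a haloboration of an alkyne, boron and the halogen adding to one side over four centres.

A chemist planning this step asks how high the barrier is. Which figure deserves that name, though? How far does it move with the kind of energy quoted, and how far with the method used on the same structures?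

Some convention is needed before any figure can be quoted. Unless the sentence names something else, read every energy as electronic energy at ωB97M-V/def2-TZVP on geometries from B3LYP-D3(BJ)/def2-SVP in the gas phase and every barrier as measured from the separated molecules. On that footing, the calculation gives a 16.6 kcal/mol barrier at ωB97M-V/def2-TZVP//B3LYP-D3(BJ)/def2-SVP in the gas phase, in electronic energy, above the separated molecules.

Now for the thermal corrections, one at a time. The first stop on the way is a 17.1 kcal/mol barrier at ωB97M-V/def2-TZVP//B3LYP-D3(BJ)/def2-SVP in the gas phase, in electronic energy with zero-point energy, above the separated molecules. Going from electronic energy to electronic energy with zero-point energy at B3LYP-D3(BJ)/def2-SVP in the gas phase moves the barrier, counted from the separated molecules, by 0.5 kcal/mol: the two values count as about the same. Next comes a 16.5 kcal/mol barrier at ωB97M-V/def2-TZVP//B3LYP-D3(BJ)/def2-SVP in the gas phase, in enthalpy, above the separated molecules. Going from electronic energy to enthalpy at B3LYP-D3(BJ)/def2-SVP in the gas phase moves the barrier, counted from the separated molecules, by 0.1 kcal/mol: the two values count as about the same. The stop after that stands at a 28.0 kcal/mol barrier at ωB97M-V/def2-TZVP//B3LYP-D3(BJ)/def2-SVP in the gas phase, in free energy (harmonic, 1 atm), above the separated molecules. Going from electronic energy to free energy (harmonic, 1 atm) at B3LYP-D3(BJ)/def2-SVP in the gas phase raises the barrier, counted from the separated molecules, by 11.4 kcal/mol.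

Soft vibrations call for a word of care. The treatment of low modes after Grimme gives each vibration an entropy between that of a harmonic oscillator and that of a free rotor, closer to the rotor the softer the vibration, while zero-point energy and enthalpy stay harmonic. With that treatment the calculation arrives at a 28.6 kcal/mol barrier at ωB97M-V/def2-TZVP//B3LYP-D3(BJ)/def2-SVP in the gas phase, in free energy (low modes after Grimme, 1 atm), above the separated molecules. Going from electronic energy to free energy (low modes after Grimme, 1 atm) at B3LYP-D3(BJ)/def2-SVP in the gas phase raises the barrier, counted from the separated molecules, by 12.0 kcal/mol.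

The standard state is the remaining choice. Switching it gives a 26.1 kcal/mol barrier at ωB97M-V/def2-TZVP//B3LYP-D3(BJ)/def2-SVP in the gas phase, in free energy (harmonic, 1 M), above the separated molecules. The soft-mode version of that figure is a 26.7 kcal/mol barrier at ωB97M-V/def2-TZVP//B3LYP-D3(BJ)/def2-SVP in the gas phase, in free energy (low modes after Grimme, 1 M), above the separated molecules.

What happens when the method changes and the structures stay put? Level after level on the same structures (the saddle point and the minima on both sides, from B3LYP-D3(BJ)/def2-SVP), the barrier in electronic energy above the separated molecules in the gas phase reads 13.5 kcal/mol at B3LYP-D3(BJ)/def2-SVP, 12.3 kcal/mol at B3LYP-D3(BJ)/6-31G(d), 16.3 kcal/mol at M06-2X/6-31G(d), 17.2 kcal/mol at ωB97X-D/6-311+G(d,p) and 16.6 kcal/mol at ωB97M-V/def2-TZVP. Set against the method that produced the geometries, in electronic energy in the gas phase, the change from B3LYP-D3(BJ)/def2-SVP to B3LYP-D3(BJ)/6-31G(d)//B3LYP-D3(BJ)/def2-SVP lowers the barrier, counted from the separated molecules, by 1.2 kcal/mol. In the same comparison, in electronic energy in the gas phase, the change from B3LYP-D3(BJ)/def2-SVP to M06-2X/6-31G(d)//B3LYP-D3(BJ)/def2-SVP raises the barrier, counted from the separated molecules, by 2.8 kcal/mol, and in electronic energy in the gas phase, the change from B3LYP-D3(BJ)/def2-SVP to ωB97X-D/6-311+G(d,p)//B3LYP-D3(BJ)/def2-SVP raises the barrier, counted from the separated molecules, by 3.7 kcal/mol.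

That leaves the far end of the path, where the chlorine sits on C4 and boron on C3. The step has a reaction energy of -12.2 kcal/mol at B3LYP-D3(BJ)/def2-SVP in the gas phase, in electronic energy, between the minima at the two ends of the path. The path also has a reaction energy of -10.9 kcal/mol at ωB97M-V/def2-TZVP//B3LYP-D3(BJ)/def2-SVP in the gas phase, in electronic energy, between the minima at the two ends of the path.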